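The drawn structure is `[cH:8]1[c:2]2c(ccc1)s[cH:7][c:1]2-[c:9]1[c:3](-[c:4]2sc(cc2)Br)ncn[cH:10]1`. Start at the bromine, which sits on a five-membered ring holding one sulfur. That ring joins through C4 to C3 of a six-membered ring with two nitrogens. C3 is bonded to C9 in that ring, and C9 carries the third unit, a benzothiophene, through C1. The bond C9-C1 is the axis of the motion, with the six-membered ring on one side and the fused system on the other. The step is a rotation about the bond between two aromatic rings, by way of the flat form. Of the four atoms beside the axis, C2 belongs to a fused ring, C7 bears a hydrogen, C3 bears an aryl ring and C10 bears a hydrogen. On the far side of the axis, C7 is bonded to the sulfur of the fused system, while C10 on the near side is bonded to a nitrogen. The neural network potential OrbMol v2 provided both energies and geometries. The bonds stay the same from start to end, and the drawing leaves several things open. Which atoms meet as the rings pass? How far does one ring turn against the other at each point? What happens to the axis bond? Does the bromothiophene ring stay still? What does the passage cost, and how do the two ends compare?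

Going through the plane brings C3 past C7 and C10 past C2. At the top of the barrier the twist of one ring against the other comes to 1°; it is about 65° in the starting form and about 70° in the final form. C4 is the first atom of the bromothiophene ring, and H7 is the hydrogen on C7. At the top of the barrier, where C3 meets C7, C4···H7 is down to 2.27 Å. H10 sits on C10, and H8 sits on the benzene carbon bonded to C2. Where C10 passes C2, H10···H8 closes to 1.69 Å at the top of the barrier. The angle C10-C9-C1 moves from 120° through 122° at the top of the barrier to 120°. C9-C1 comes to 1.49 Å at the top of the barrier, against 1.48 Å in the starting form and 1.48 Å in the final form. A turn about C4-C3 comes with the motion.

The zero is the starting form, in gas-phase electronic energy, unless said otherwise. The passage requires a barrier of 14.5 kcal/mol in electronic energy, and the same passage requires a barrier of 15.0 kcal/mol in free energy at 298 K, low modes treated after Grimme. A single starting conformer stands behind the barrier. End minus start comes to 0.8 kcal/mol in electronic energy, and the two count as level. The potential approximates ωB97M-V with def2-TZVPD. In free energy at 298 K the end lies at 0.7 kcal/mol against the start. The passage with C3 facing C2 was not computed.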